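In `CC[C:7]([CH:4]=[CH2:6])=[CH2:3].FC(F)[CH:1]=[O:9]>>CC[C:7]1=[CH:4][CH2:6][O:9][C@H:1](C(F)F)[CH2:3]1`, an ethyl group sits on C7, the inner diene carbon bonded to the methylene end C3. The neighbouring inner carbon C4 bears a hydrogen and is bonded to the other methylene end, C6. On the second molecule, a difluoromethyl group sits on the carbonyl carbon C1, whose oxygen is O9. As drawn, from left to right, this step is a hetero-Diels-Alder reaction of a diene with a heterodienophile. C3-C1 and C6-O9 form, so a ring of six atoms closes with O9 as its one oxygen. C7-C4 rises to a double bond. C3-C7, C4-C6 and C1-O9 each drop to a single bond. In the drawn product the ethyl group stands on the ring alkene carbon C7, and the difluoromethyl group stands on C1, the ring carbon bonded to O9.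

The forecaster reasoned that the difluoromethyl group would pull electron density from the carbonyl and make C1 a strong electrophile. It reasoned that the ethyl group on C7 would enrich C3. A carbonyl partner should be poorly matched to a diene, but the fluorine activation should compensate. The forecaster judged the barrier from this balance. The forecaster reasoned that two pi bonds would become two sigma bonds in a six-membered ring. The forecaster expected a downhill step, and it reasoned that the strong carbon-oxygen pi bond given up would make the step less so than a reaction of carbon partners alone.

How high is the barrier, and where does the step end? The setting, unless another is named: electronic energy, ωB97M-V/def2-TZVP//B3LYP-D3(BJ)/def2-SVP, the gas phase, with a barrier measured from the separated molecules. For the saddle point the calculation gives a barrier of 17.5 kcal/mol in electronic energy above the separated molecules at ωB97M-V/def2-TZVP//B3LYP-D3(BJ)/def2-SVP in the gas phase. The blind forecast of 22.0 kcal/mol for the barrier in electronic energy above the separated molecules at ωB97M-V/def2-TZVP//B3LYP-D3(BJ)/def2-SVP in the gas phase lies 4.5 kcal/mol over the calculated value.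

The same saddle point can be quoted in other kinds of energy. With zero-point energy the step shows a barrier of 19.3 kcal/mol in electronic energy with zero-point energy above the separated molecules at ωB97M-V/def2-TZVP//B3LYP-D3(BJ)/def2-SVP in the gas phase. The enthalpy of activation is the difference in enthalpy between the saddle point and the separated molecules, each taken as its electronic energy with zero-point and thermal energy included. In enthalpy the calculation reaches a barrier of 18.5 kcal/mol in enthalpy above the separated molecules at ωB97M-V/def2-TZVP//B3LYP-D3(BJ)/def2-SVP in the gas phase. The next kind of energy brings a barrier of 32.6 kcal/mol in free energy (harmonic, 1 atm) above the separated molecules at ωB97M-V/def2-TZVP//B3LYP-D3(BJ)/def2-SVP in the gas phase. The treatment of the low modes gives a barrier of 33.1 kcal/mol in free energy (low modes after Grimme, 1 atm) above the separated molecules at ωB97M-V/def2-TZVP//B3LYP-D3(BJ)/def2-SVP in the gas phase. For the other standard state, the two treatments show a barrier of 30.7 kcal/mol in free energy (harmonic, 1 M) above the separated molecules at ωB97M-V/def2-TZVP//B3LYP-D3(BJ)/def2-SVP in the gas phase and a barrier of 31.2 kcal/mol in free energy (low modes after Grimme, 1 M) above the separated molecules at ωB97M-V/def2-TZVP//B3LYP-D3(BJ)/def2-SVP in the gas phase.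

The geometries can also stay fixed while the level of the energy changes. On the geometries optimised at B3LYP-D3(BJ)/def2-SVP, the saddle point's and those of the minima on both sides, the barrier in electronic energy above the separated molecules in the gas phase comes to 11.2 kcal/mol at B3LYP-D3(BJ)/def2-SVP, 15.5 kcal/mol at B3LYP-D3(BJ)/def2-TZVP, 18.6 kcal/mol at ωB97X-D/def2-TZVP and 17.5 kcal/mol at ωB97M-V/def2-TZVP. Now the shifts from the geometry's own level. Set against B3LYP-D3(BJ)/def2-SVP, B3LYP-D3(BJ)/def2-TZVP//B3LYP-D3(BJ)/def2-SVP raises the barrier, counted from the separated molecules, by 4.3 kcal/mol; both barriers are in electronic energy in the gas phase. Set against B3LYP-D3(BJ)/def2-SVP, ωB97X-D/def2-TZVP//B3LYP-D3(BJ)/def2-SVP raises the barrier, counted from the separated molecules, by 7.4 kcal/mol; both barriers are in electronic energy in the gas phase.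

Continuum solvent models come last. At B3LYP-D3(BJ)/def2-SVP, in electronic energy, a conductor-like polarizable continuum model of acetonitrile in place of the gas phase moves the barrier, counted from the separated molecules, by 0.7 kcal/mol: the two values count as about the same. Likewise, at B3LYP-D3(BJ)/def2-SVP, in electronic energy, the SMD (solvation model based on density) continuum model of acetonitrile in place of the gas phase moves the barrier, counted from the separated molecules, by 0.9 kcal/mol: the two values count as about the same. For the second solvent, at B3LYP-D3(BJ)/def2-SVP, in electronic energy, a conductor-like polarizable continuum model of toluene in place of the gas phase moves the barrier, counted from the separated molecules, by 0.3 kcal/mol: the two values count as about the same. Likewise, at B3LYP-D3(BJ)/def2-SVP, in electronic energy, the SMD (solvation model based on density) continuum model of toluene in place of the gas phase moves the barrier, counted from the separated molecules, by 0.3 kcal/mol: the two values count as about the same.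

The path ends with a reaction energy of -30.0 kcal/mol in electronic energy between the minima at the two ends of the path at B3LYP-D3(BJ)/def2-SVP in the gas phase. The step shows a reaction energy of -31.4 kcal/mol in electronic energy between the minima at the two ends of the path at ωB97M-V/def2-TZVP//B3LYP-D3(BJ)/def2-SVP in the gas phase. The two sides have a reaction energy of -34.8 kcal/mol in electronic energy between the separate, relaxed molecules of the two sides at ωB97M-V/def2-TZVP//B3LYP-D3(BJ)/def2-SVP in the gas phase. The blind forecast of -27.0 kcal/mol for the reaction energy in electronic energy between the separate, relaxed molecules of the two sides at ωB97M-V/def2-TZVP//B3LYP-D3(BJ)/def2-SVP in the gas phase lies 7.8 kcal/mol over the calculated value.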